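`CC/[CH:1]=[N+:2](/C)[CH2-:8].CS[C:4]#[CH:6]`

The bonds change in a ring of five atoms, C1, N2, C8, C6 and C4, assembled from two molecules in the reaction `CC/[CH:1]=[N+:2](/C)[CH2-:8].CS[C:4]#[CH:6]>>CC[C@@H:1]1[N:2](C)[CH2:8][CH:6]=[C:4]1SC`. One molecule is a chain of three atoms, C1, N2 and C8, with no net charge. Its central nitrogen N2 carries a formal positive charge and a methyl group, and it is double-bonded to C1. C1 carries an ethyl group and one hydrogen. The far end of the chain, C8, is a methylene carbon with a formal negative charge. The other molecule contains the carbon-carbon triple bond C4-C6: C4 carries a methylthio group and C6 carries one hydrogen. Two bonds form between the molecules: C1 joins C4 in the new bond C1-C4, and C8 joins C6 in the new bond C8-C6. In the same step, C1-N2 drops to a single bond, C4-C6 drops to a double bond, and the formal charges on N2 and C8 disappear. The product has a new ring of five atoms, with an uncharged N2 and a ring double bond between C4 and C6. 33 reactions that we have computed ourselves make up a card (the numbers of one class's reactions, counted together) of this reaction's class: each is, as drawn, a 1,3-dipolar cycloaddition of an azomethine ylide to an alkyne; they all pair an azomethine ylide with a terminal alkyne; the card takes, of each reaction, the path that bonds the substituted carbon of the alkyne to the substituted carbon end of the dipole and takes the dipole in the form with the group on its substituted carbon end trans to its N-methyl group; they have 8 to 11 non-hydrogen atoms in all. Electronic energies throughout, at ωB97M-V/def2-TZVP//B3LYP-D3(BJ)/def2-SVP in the gas phase; barriers are measured from the separated molecules. Eight of ten barriers of the card lie between -1.0 kcal/mol and 3.8 kcal/mol; the median is 1.0 kcal/mol. The card checks itself: one member is left out and estimated by the median of the rest, and so each in turn; the mean miss is 1.9 kcal/mol, and for 58% of the members the estimate comes within two kcal/mol. The estimate for this reaction is 1.1 kcal/mol: the median of the members beside it. For this reaction the calculation gives a barrier of -2.5 kcal/mol. The minus sign means that the saddle point lies below the separated molecules, which first bind to a complex. Of the card's barriers eight in ten fill a range, and this one lies under its lower end. The estimate came out 3.6 kcal/mol too high, a miss larger than the card's mean error of 1.9 kcal/mol. For the two forming bonds the card keeps two counts: one of the shorter and one of the longer in each reaction; at the saddle point, the shorter forming bond (C8-C6 here) spans 2.29 Å to 2.53 Å over the card's middle eight tenths, is estimated at 2.44 Å and calculated at 2.50 Å; the longer forming bond (C1-C4 here) spans 2.52 Å to 2.72 Å over the card's middle eight tenths, is estimated at 2.60 Å and calculated at 2.62 Å.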